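`C[Si](C)(C)[C:7](=[CH2:6])[CH-:5][N+:3]#[C:9]C`

Look at what the drawing gives you. C7 carries a trimethylsilyl group and a double bond to C6, a methylene end. C7 is also bonded to C5, the carbon with the formal negative charge. C5 is bonded to N3, which holds the formal positive charge and a triple bond to C9, and C9 bears a methyl group. Here is the reaction as drawn: `C[Si](C)(C)[C:7](=[CH2:6])[CH-:5][N+:3]#[C:9]C>>C[Si](C)(C)[C:7]1=[CH:5][N:3]=[C:9](C)[CH2:6]1`. As drawn, from left to right, this step is a 1,5-electrocyclisation of a C-vinyl nitrile ylide. Which bonds change in the drawing, then? C9-C6 forms, C5-C7 rises to a double bond, N3-C9 drops to a double bond, and C7-C6 drops to a single bond. The product holds a five-membered ring.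

How high is the barrier? And when you quote it, which number do you mean? Let's fix a starting point. What follows is electronic energy at ωB97M-V/def2-TZVP on geometries from B3LYP-D3(BJ)/def2-SVP in the gas phase wherever nothing else is named, with each barrier counted from the reactant at its lowest located minimum. For the bare electronic energy, this step has a barrier in electronic energy above the reactant at its lowest located minimum at ωB97M-V/def2-TZVP//B3LYP-D3(BJ)/def2-SVP in the gas phase that comes to 10.2 kcal/mol.

Now walk through the kinds of energy. Bring in the zero-point energy, and you have a barrier in electronic energy with zero-point energy above the reactant at its lowest located minimum at ωB97M-V/def2-TZVP//B3LYP-D3(BJ)/def2-SVP in the gas phase that comes to 9.6 kcal/mol. What about enthalpy? The step shows a barrier in enthalpy above the reactant at its lowest located minimum at ωB97M-V/def2-TZVP//B3LYP-D3(BJ)/def2-SVP in the gas phase that comes to 9.2 kcal/mol. Free energy is next, with a barrier in free energy (harmonic, 1 atm) above the reactant at its lowest located minimum at ωB97M-V/def2-TZVP//B3LYP-D3(BJ)/def2-SVP in the gas phase that comes to 9.4 kcal/mol. Treat the low modes differently, and you reach a barrier in free energy (low modes after Grimme, 1 atm) above the reactant at its lowest located minimum at ωB97M-V/def2-TZVP//B3LYP-D3(BJ)/def2-SVP in the gas phase that comes to 9.7 kcal/mol. The standard state of a free energy is the reference condition at which each species is taken to be present, and for a dissolved species that condition is a fixed concentration. Switch the standard state, and the harmonic treatment gives a barrier in free energy (harmonic, 1 M) above the reactant at its lowest located minimum at ωB97M-V/def2-TZVP//B3LYP-D3(BJ)/def2-SVP in the gas phase that comes to 9.4 kcal/mol. The low-mode treatment then gives a barrier in free energy (low modes after Grimme, 1 M) above the reactant at its lowest located minimum at ωB97M-V/def2-TZVP//B3LYP-D3(BJ)/def2-SVP in the gas phase that comes to 9.7 kcal/mol.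

What happens if you keep the structures and change the level of theory? Keeping the structures of the saddle point and of the minima on both sides as B3LYP-D3(BJ)/def2-SVP gave them, the barrier in electronic energy above the reactant at its lowest located minimum in the gas phase is 13.4 kcal/mol at B3LYP-D3(BJ)/def2-SVP, 12.8 kcal/mol at B3LYP-D3(BJ)/6-31G(d), 12.2 kcal/mol at B3LYP-D3(BJ)/def2-TZVP and 10.2 kcal/mol at ωB97M-V/def2-TZVP. Now compare two of these with the level that supplied the geometries. Set against B3LYP-D3(BJ)/def2-SVP, B3LYP-D3(BJ)/6-31G(d)//B3LYP-D3(BJ)/def2-SVP moves the barrier, counted from the reactant at its lowest located minimum, by 0.6 kcal/mol, which counts as about the same, both in electronic energy in the gas phase. Then take the other basis set. Set against B3LYP-D3(BJ)/def2-SVP, B3LYP-D3(BJ)/def2-TZVP//B3LYP-D3(BJ)/def2-SVP lowers the barrier, counted from the reactant at its lowest located minimum, by 1.2 kcal/mol, both in electronic energy in the gas phase.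

And the solvent? Take one solvent with its two models. Going from the gas phase to a conductor-like polarizable continuum model of acetonitrile at B3LYP-D3(BJ)/def2-SVP, in electronic energy, moves the barrier, counted from the reactant at its lowest located minimum, by 0.8 kcal/mol, which counts as about the same, and going from the gas phase to the SMD (solvation model based on density) continuum model of acetonitrile at B3LYP-D3(BJ)/def2-SVP, in electronic energy, moves the barrier, counted from the reactant at its lowest located minimum, by 0.7 kcal/mol, which counts as about the same. The other solvent has two models as well. Going from the gas phase to a conductor-like polarizable continuum model of toluene at B3LYP-D3(BJ)/def2-SVP, in electronic energy, moves the barrier, counted from the reactant at its lowest located minimum, by 0.4 kcal/mol, which counts as about the same, and going from the gas phase to the SMD (solvation model based on density) continuum model of toluene at B3LYP-D3(BJ)/def2-SVP, in electronic energy, moves the barrier, counted from the reactant at its lowest located minimum, by 0.1 kcal/mol, which counts as about the same.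

Where does the step lead you? The step has a reaction energy in electronic energy between the minima at the two ends of the path at B3LYP-D3(BJ)/def2-SVP in the gas phase that comes to -44.5 kcal/mol. The step shows a reaction energy in electronic energy between the minima at the two ends of the path at ωB97M-V/def2-TZVP//B3LYP-D3(BJ)/def2-SVP in the gas phase that comes to -53.7 kcal/mol.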